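`[C-:5]#[O+:8].[H]/N=[C:2](\C(=O)O)[NH:1]O`

Question: how does carbon monoxide insert into the N1-C2 bond of `[H]/N=[C:2](/[NH:1]O)C(=O)O` in a single step, what does the transition state look like, and what does the step cost?

The reacting atoms form a ring of three atoms at the transition state: C5, C2 and N1. To name the two molecules, partner A is `[C-:5]#[O+:8]`, which bears C5 and O8, and partner B is `[H]/N=[C:2](/[NH:1]O)C(=O)O`, which bears N1 and C2. In partner B, C2 carries an imine nitrogen, a carboxylic acid group and N1, and N1 itself carries a hydrogen and a hydroxyl group. The product `[H]/N=[C:2](\C(=O)O)[C:5](=[O:8])[NH:1]O` has C5 standing between C2 and N1 as the carbon of a carbonyl group. Reading the two drawings against each other gives the list of changes. C5-C2 forms, N1-C5 forms, and N1-C2 breaks. One carbon atom therefore has to bind both ends of a bond that opens in the same step.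

How long are these three bonds at the saddle point? The optimised structure has 1.59 Å for C5-C2 and 1.71 Å for N1-C5 and 1.62 Å for N1-C2 at the transition state. For reference, the bond that opens starts from an N1-C2 distance of 1.37 Å at the reactant end of the path, and the two new bonds end at a C5-C2 distance of 1.51 Å at the product end of the path and an N1-C5 distance of 1.35 Å.

Which of the two new bonds has come further? On the measure used, charges are IAO charges and bond orders are Wiberg bond orders in the IAO basis, at B3LYP-D3(BJ)/def2-SVP. By this measure, at the transition state, C5-C2 is further along than N1-C5. In detail, C5-C2 stands at 80% of its change in bond order at the transition state, while N1-C5 stands at 47% of its change in bond order. As for the bond that opens, N1-C2 stands at 41% of its change in bond order. Where between the two ends of the path does the saddle point lie? In the calculation, the transition state is central.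

What does it cost to bring each partner into the shape it has there? A convention comes before any energy: energies are given in electronic energy at M06-2X/def2-TZVP//B3LYP-D3(BJ)/def2-SVP in the gas phase, unless something else is named, and a barrier is counted from the complex of the two partners. For the two shapes, the electronic distortion energy of partner B at B3LYP-D3(BJ)/def2-SVP in the gas phase, 33.1 kcal/mol, is larger than that of partner A, 1.7 kcal/mol.

How high is the barrier? The computed climb is a 70.3 kcal/mol barrier in electronic energy above the complex of the two partners at M06-2X/def2-TZVP//B3LYP-D3(BJ)/def2-SVP in the gas phase. Where does the step end? The path closes with a -5.1 kcal/mol reaction energy in electronic energy between the minima at the two ends of the path at M06-2X/def2-TZVP//B3LYP-D3(BJ)/def2-SVP in the gas phase.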